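`Clc1cccc(/[CH:3]=[CH:8]/[CH2:1][N:6]=[N+:2]=[N-:4])c1`

The bond to be made is N4-C3 and the bond to be broken is N6-C1, in the reaction `Clc1cccc(/[CH:3]=[CH:8]/[CH2:1][N:6]=[N+:2]=[N-:4])c1>>Clc1cccc([C@H:3]([N:4]=[N+:2]=[N-:6])[CH:8]=[CH2:1])c1`. On the left stands an allylic azide: a chain of three carbons, C3, C8 and C1, with a trans double bond between C3 and C8 and the azide group on C1. On the right stands its isomer, with the same three carbons, the double bond between C8 and C1, and the azide group on C3. As drawn, from left to right, this step is a [3,3]-sigmatropic shift of an allylic azide (Winstein rearrangement).

Take the atoms of the azide group in turn. N6 is the nitrogen bonded to C1 on the left. N2 is the central nitrogen, with a formal positive charge on both sides. N4 is the terminal nitrogen on the left, with the formal negative charge. The three nitrogens stay linked in one chain, in the sequence N6, N2, N4, and the chain changes the end by which it is attached to carbon. N4 forms the new bond to C3 and carries no formal charge on the right. N6 becomes the terminal nitrogen on the right and carries the formal negative charge there. In the carbon chain, C1-C8 rises to a double bond and C8-C3 drops to a single bond. The bonds N4-N2 and N2-N6 are drawn as double bonds on both sides.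

Now the groups at the reacting atoms. C3 carries a hydrogen and an aryl group, a phenyl ring with a chlorine meta to the point of attachment. That aryl group stays on C3, and none of the bonds of the ring is among those that change. On the right C3 carries four different groups, namely hydrogen, the aryl group, the azide group and the vinyl group made up of C8 and C1, and it is a stereocentre, drawn with one configuration. C8 bears one hydrogen on both sides. C1 bears two hydrogens on both sides: it is a methylene group joined to N6 on the left and the methylene end of a terminal alkene on the right. The new bond N4-C3 stands at the carbon that holds the aryl group, and the broken bond N6-C1 stood at the methylene carbon.

Energies are electronic, at B3LYP-D3(BJ)/def2-SVP in the gas phase, counted from the minimum at the reactant end of the path; how far a bond has come means the share made of its change in Wiberg bond order between the path's two ends. 25.5 kcal/mol up to the saddle point, +4.3 kcal/mol from end to end of the path. The saddle point has N4-C3 at 2.13 Å (bond order 0.34) and N6-C1 at 2.24 Å (bond order 0.28). At the saddle point the two forming and breaking bonds have come 54% of their way on the mean; its class, 55 steps computed alike, has a median of 52%, with eight of ten from 50% to 54%: this step lies at the upper edge of that span, within a point of its end. Halved at the median of their reaction energies, +3.5 kcal/mol, these steps show a median of 50% at the saddle points of the less uphill half and of 54% in the other half: in this class the bonds have come less far at the saddle points of the less uphill steps; this step is of the more uphill half. Beside two other classes computed alike, from the most downhill on, each with its median reaction energy and the median of how far the bonds have come at its saddle points: a 1,3-dipolar cycloaddition of a nitrile oxide to an alkyne, 132 steps: -76.2 kcal/mol, 18%; a 1,3-dipolar cycloaddition of a nitrile sulfide to a carbonyl group, 60 steps: -23.5 kcal/mol, 32%; this step's class, 55 steps: +3.5 kcal/mol, 52%. Over the steps of this step's class the bond in N4-C3's place is the further along at the saddle point in 0 of every 100, the one in N6-C1's place in 93; in 7 the two are level or no call can be made; in this step N6-C1 is the further along. Within 2 points of the median of this step's class: there lie eight of ten or more of its steps, and so much a next step of the class has to allow for; less far the less uphill that next step is. At the more reliable ωB97M-V/def2-TZVP the median reaction energy for the 1,3-dipolar cycloaddition of a nitrile sulfide to a carbonyl group would be about -36 kcal/mol in place of -23.5 kcal/mol.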